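Which bonds separate the two sides of this step, and what stands at the atoms that carry them?

The step as drawn is `C/[CH:6]=[CH:7]\OC(F)(F)F.N#Cc1ccc([C:2](=[O:9])[O:4][OH:5])cc1>>C[C@@H:6]1[C@H:7](OC(F)(F)F)[O:5]1.N#Cc1ccc([C:2]([OH:9])=[O:4])cc1`.

As drawn, from left to right, this step is an epoxidation of an alkene by a peracid (the Prilezhaev reaction).

In the alkene `C/[CH:6]=[CH:7]\OC(F)(F)F`, a double bond joins C6 and C7; C6 carries a methyl group, C7 carries the oxygen of a trifluoromethoxy group, and the two groups are drawn cis across the double bond. In the peracid `N#Cc1ccc([C:2](=[O:9])[O:4][OH:5])cc1`, C2 bears the doubly bonded O9 and the singly bonded O4, O4 is joined to O5, and O5 carries H5. C2 stands on a benzene ring, and a cyano group sits para to it.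

On the product side, `C[C@@H:6]1[C@H:7](OC(F)(F)F)[O:5]1` is the epoxide, a molecule with a three-membered ring, and `N#Cc1ccc([C:2]([OH:9])=[O:4])cc1` is the carboxylic acid. Three bonds form and two break. C6-O5 and C7-O5 are new bonds, and they make O5 the ring oxygen, with C6 and C7 as stereocentres in the drawing of the epoxide. H5-O9 is the third new bond, and it stands in the acid. O5-O4 breaks, and O5-H5 breaks. C6-C7 drops to a single bond. C2-O9 drops to a single bond, and O4-C2 rises to a double bond, which makes O4 the carbonyl oxygen of the acid and O9 its hydroxyl oxygen.

For both reaction energies the reactant side's energy is taken off the product side's: a difference between the separate, relaxed molecules of the two sides; in this class two molecules become two others; everything here is at B3LYP-D3(BJ)/def2-SVP in the gas phase, the geometries and harmonic frequencies too. The correction of this step is +1.4 kcal/mol: its reaction energy is -52.4 kcal/mol in electronic energy and -51.0 kcal/mol with zero-point energy. Zero-point energy is what vibrations hold even at absolute zero: the correction is the product side's zero-point energy less the reactant side's. Across all classes, over 2,071 computed steps in which two molecules become two others (none larger than 23 non-hydrogen atoms), around a median of +1.2 kcal/mol, four in five of the corrections lie from -0.2 kcal/mol to +1.8 kcal/mol; where no class is known, add 1.2 kcal/mol to the electronic reaction energy and keep a margin of 1.4 kcal/mol. A step run backwards has the opposite correction, though, so that estimate holds only for steps like those counted. The 503 steps counted for this class have their median correction at +1.4 kcal/mol, and four in five of the corrections lie between +1.0 kcal/mol and +1.7 kcal/mol; this step lies inside that range. Knowing the class sharpens the estimate: add 1.4 kcal/mol to the electronic reaction energy of a further step to reach the one with zero-point energy, margin 0.4 kcal/mol, that range's farthest reach from its median; such a margin covers the correction alone and says nothing of how accurate either reaction energy is. For this step the coarser estimate is -51.2 kcal/mol, the computed value -51.0 kcal/mol: 0.2 kcal/mol away, inside the coarser rule's margin of 1.4 kcal/mol. With the class's median, -52.4 kcal/mol plus 1.4 kcal/mol, the estimate for this step, -51.0 kcal/mol, meets the computed value to the tenth; the nearer estimate is the class's.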